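In the ketone `C[C:6]1=[C:9](c2cc(F)cc(F)c2)[C@H:4]2CC[C@@H:8]1[C:1]2=[O:3]` the carbonyl carbon C1 carries O3 and has two ring carbons as neighbours, C4 and C8. Each of these two holds one hydrogen. Next to C4 stands C9, which bears a phenyl ring with two fluorine atoms on it. Next to C8 stands C6, which bears a methyl group. C9 and C6 share the one carbon-carbon double bond of the reactant, and a chain of two methylene groups also links C4 to C8. C1 is thus a one-atom bridge between C4 and C8, and the chain and the C9-C6 unit are the two other bridges.

As drawn, the reaction runs `C[C:6]1=[C:9](c2cc(F)cc(F)c2)[C@H:4]2CC[C@@H:8]1[C:1]2=[O:3]>>C[C:6]1=[CH:8]CC[CH:4]=[C:9]1c1cc(F)cc(F)c1.[C-:1]#[O+:3]`.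

As drawn, from left to right, this step is a cheletropic loss of carbon monoxide from a cyclic ketone to a diene.

The products are the diene `C[C:6]1=[CH:8]CC[CH:4]=[C:9]1c1cc(F)cc(F)c1` and carbon monoxide `[C-:1]#[O+:3]`. The diene is a six-membered ring that keeps the methyl group, the phenyl ring and both methylene groups. Reading the two sides against each other gives the list of bonds. C4-C1 breaks and C8-C1 breaks, and C1 leaves with O3 as its one partner. C4-C9 rises to a double bond, C6-C8 rises to a double bond, C1-O3 rises to a triple bond, and C9-C6 drops to a single bond.

The drawing shows which bonds change and stops there: it holds no energy and no length. Three things stay open. Where on the path does the transition state lie? How high is it? And do C4-C1 and C8-C1 change together or one after the other?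

The bonds to watch are the two that tie C1 to the ring, by length and by bond order. The bond orders are of Wiberg's kind, in the IAO basis. What follows is electronic energy at B3LYP-D3(BJ)/def2-SVP in the gas phase wherever nothing else is named, with each barrier counted from the minimum at the reactant end of the path. Look at C1 and its two ring neighbours. 4% into the stretch of the path in which the bonds change, the electronic energy at B3LYP-D3(BJ)/def2-SVP in the gas phase stands at 10.8 kcal/mol above the minimum at the reactant end of the path; C4-C1 is 1.59 Å long (bond order 0.88), C8-C1 is 1.68 Å long (0.82).

Now the saddle point, and the question of its place. The transition state comes at 50% of the stretch of the path in which the bonds change, and judged by how far the bond changes have come, the transition state is central. Look at C1 and its two neighbours once more. 50% into the stretch of the path in which the bonds change, the electronic energy at B3LYP-D3(BJ)/def2-SVP in the gas phase stands at 35.9 kcal/mol above the minimum at the reactant end of the path; C4-C1 is 2.04 Å long (bond order 0.42), C8-C1 is 2.16 Å long (0.36).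

How high is the saddle point? The climb to it comes out as a barrier of 35.9 kcal/mol in electronic energy above the minimum at the reactant end of the path at B3LYP-D3(BJ)/def2-SVP in the gas phase. Beside it stands a barrier of 39.1 kcal/mol in electronic energy above the minimum at the reactant end of the path at ωB97M-V/def2-TZVP//B3LYP-D3(BJ)/def2-SVP in the gas phase.

That leaves the sequence of the two bonds to C1. C4-C1 reaches half of its change at 47% of the stretch of the path in which the bonds change, and C8-C1 reaches half of its change at 42% of that stretch. Along the path the bonds change in one stage.

Then look at the distances from C1 to C4 and to C8 at the close of the stretch. 100% into the stretch of the path in which the bonds change, the electronic energy at B3LYP-D3(BJ)/def2-SVP in the gas phase stands at 20.3 kcal/mol above the minimum at the reactant end of the path; C4-C1 is 2.62 Å long (bond order 0.05), C8-C1 is 2.68 Å long (0.05). At 100% of that stretch the path is not yet at its end: the energy there lies 10.7 kcal/mol above the minimum at the product end of the path. The calculation gives a 9.6 kcal/mol reaction energy in electronic energy between the minima at the two ends of the path at B3LYP-D3(BJ)/def2-SVP in the gas phase.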